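What number should I quote as the barrier of this step: `COC[CH2:6][OH:8].CCC/[CH:9]=[N:1]/C>>COC[CH:6]=[O:8].CCC[CH2:9][NH:1]C`?

Begin with the groups as drawn. C6 carries O8, which holds H8, and it also carries H6; its carbon neighbour is a methylene bearing the methoxy group. C9 carries a propyl group and is double-bonded to N1, which carries a methyl group. Reading across the arrow, H6-C6 and O8-H8 break, while H6-C9 and H8-N1 form. C6-O8 rises to a double bond, and C9-N1 drops to a single bond.

As drawn, from left to right, this step is an uncatalysed transfer of two hydrogens from an alcohol to an imine.

Before looking at any energy, consider what one might guess from the structures. The forecaster reasoned that the new carbon-oxygen double bond would be stronger than the lost carbon-nitrogen double bond. The products should therefore lie below the separated reactants. The forecaster reasoned that both hydrogens would move at once and that no solvent or catalyst would stabilise the partial charges at O8 and N1. The forecaster expected a costly step for that reason.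

Now we need one convention: unless something else is named, barriers are counted from the separated molecules and given in electronic energy, in the gas phase, at ωB97M-V/def2-TZVP//B3LYP-D3(BJ)/def2-SVP. The calculation gives a 29.7 kcal/mol barrier at ωB97M-V/def2-TZVP//B3LYP-D3(BJ)/def2-SVP in the gas phase, in electronic energy, above the separated molecules. The blind forecast of 44.0 kcal/mol for the barrier in electronic energy above the separated molecules at ωB97M-V/def2-TZVP//B3LYP-D3(BJ)/def2-SVP in the gas phase lies 14.3 kcal/mol over the calculated value.

That is only the first rung of a ladder of energies. Zero-point energy is the vibrational energy that a molecule keeps even at its lowest level. The next rung shows a 27.8 kcal/mol barrier at ωB97M-V/def2-TZVP//B3LYP-D3(BJ)/def2-SVP in the gas phase, in electronic energy with zero-point energy, above the separated molecules. Enthalpy brings a 27.4 kcal/mol barrier at ωB97M-V/def2-TZVP//B3LYP-D3(BJ)/def2-SVP in the gas phase, in enthalpy, above the separated molecules. Free energy comes next, with a 39.9 kcal/mol barrier at ωB97M-V/def2-TZVP//B3LYP-D3(BJ)/def2-SVP in the gas phase, in free energy (harmonic, 1 atm), above the separated molecules. The treatment of the low modes brings a 40.9 kcal/mol barrier at ωB97M-V/def2-TZVP//B3LYP-D3(BJ)/def2-SVP in the gas phase, in free energy (low modes after Grimme, 1 atm), above the separated molecules. The standard state is the remaining choice, and it gives a 38.0 kcal/mol barrier at ωB97M-V/def2-TZVP//B3LYP-D3(BJ)/def2-SVP in the gas phase, in free energy (harmonic, 1 M), above the separated molecules. The same choice, applied to the Grimme treatment, gives a 39.0 kcal/mol barrier at ωB97M-V/def2-TZVP//B3LYP-D3(BJ)/def2-SVP in the gas phase, in free energy (low modes after Grimme, 1 M), above the separated molecules.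

So far every figure has started from the separated molecules. The two partners also form a complex at the reactant end of the path, and this minimum offers a second starting point. From this minimum the calculation finds a 35.5 kcal/mol barrier at ωB97M-V/def2-TZVP//B3LYP-D3(BJ)/def2-SVP in the gas phase, in electronic energy, above the complex of the two partners. The free-energy count from there shows a 33.9 kcal/mol barrier at ωB97M-V/def2-TZVP//B3LYP-D3(BJ)/def2-SVP in the gas phase, in free energy (harmonic, 1 M), above the complex of the two partners. On the gap between the two zeros, counted from the complex of the two partners the barrier in electronic energy at B3LYP-D3(BJ)/def2-SVP in the gas phase is 8.9 kcal/mol higher than counted from the separated molecules. The depth of the complex is no sharp number here: in a double-zeta basis close partners borrow each other's basis functions, and that lowers both the complex and the transition state by a few kcal/mol against the separated molecules.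

Now let us see where the step leads. The step has a reaction energy of 0.9 kcal/mol at ωB97M-V/def2-TZVP//B3LYP-D3(BJ)/def2-SVP in the gas phase, in electronic energy, between the separate, relaxed molecules of the two sides. The blind forecast of -4.0 kcal/mol for the reaction energy in electronic energy between the separate, relaxed molecules of the two sides at ωB97M-V/def2-TZVP//B3LYP-D3(BJ)/def2-SVP in the gas phase lies 4.9 kcal/mol under the calculated value. The path shows a reaction energy of 1.9 kcal/mol at ωB97M-V/def2-TZVP//B3LYP-D3(BJ)/def2-SVP in the gas phase, in electronic energy, between the minima at the two ends of the path. It also shows a reaction energy of 1.8 kcal/mol at B3LYP-D3(BJ)/def2-SVP in the gas phase, in electronic energy, between the minima at the two ends of the path.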